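`COC(=O)c1ccc([C:5]2=[C:3](C#N)[C@H:7]3O[C@@H:9]2[CH:8]=[CH:1]3)cc1`

A: Read the drawing before anything else. C5 carries the benzene ring with the ester group para to it, and C3 carries the cyano group. C5 and C3 share a double bond. Next to them, C7 and C9 are bridged by the oxygen, and C1 and C8 share the second double bond.

B: And the step as drawn?

A: It runs `COC(=O)c1ccc([C:5]2=[C:3](C#N)[C@H:7]3O[C@@H:9]2[CH:8]=[CH:1]3)cc1>>COC(=O)c1ccc([C:5]#[C:3]C#N)cc1.o1[cH:7][cH:1][cH:8][cH:9]1`.

A: As drawn, from left to right, this step is a retro-Diels-Alder loss of an alkyne from a 7-oxanorbornadiene to a furan.

B: Which bonds go?

A: C7-C3 and C9-C5 break. In the products C5 and C3 are joined by a triple bond, and C7, C1, C8, C9 and the oxygen make up the furan ring.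

B: What would one expect from the structures alone?

A: The forecaster reasoned that trading two single bonds for two new pi bonds would cost energy. It expected the recovered furan ring and the conjugated alkyne to pay back part of that cost, so the reaction should end uphill. The forecaster reasoned that the aryl and cyano groups would spread the charge or radical character developing at C3 and C5, and that this should ease the barrier.

B: How high is the climb, then?

A: The level is ωB97M-V/def2-TZVP//B3LYP-D3(BJ)/def2-SVP in the gas phase and the energies are given in electronic energy, unless something else is named; a barrier is counted from the reactant at its lowest located minimum. The calculation finds a barrier in electronic energy above the reactant at its lowest located minimum at ωB97M-V/def2-TZVP//B3LYP-D3(BJ)/def2-SVP in the gas phase that comes to 39.7 kcal/mol. The blind forecast of 31.0 kcal/mol for the barrier in electronic energy above the reactant at its lowest located minimum at ωB97M-V/def2-TZVP//B3LYP-D3(BJ)/def2-SVP in the gas phase was 8.7 kcal/mol too low.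

B: Now go through the kinds of energy.

A: Next comes a barrier in electronic energy with zero-point energy above the reactant at its lowest located minimum at ωB97M-V/def2-TZVP//B3LYP-D3(BJ)/def2-SVP in the gas phase that comes to 37.3 kcal/mol. Beside it stands a barrier in enthalpy above the reactant at its lowest located minimum at ωB97M-V/def2-TZVP//B3LYP-D3(BJ)/def2-SVP in the gas phase that comes to 37.9 kcal/mol.

B: And free energy?

A: That brings us to a barrier in free energy (harmonic, 1 atm) above the reactant at its lowest located minimum at ωB97M-V/def2-TZVP//B3LYP-D3(BJ)/def2-SVP in the gas phase that comes to 36.3 kcal/mol.

B: What about the low modes?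

A: There we have a barrier in free energy (low modes after Grimme, 1 atm) above the reactant at its lowest located minimum at ωB97M-V/def2-TZVP//B3LYP-D3(BJ)/def2-SVP in the gas phase that comes to 36.6 kcal/mol.

B: A standard state is the reference concentration or pressure at which each species has its free energy counted. What does the other reference give?

A: The two figures are a barrier in free energy (harmonic, 1 M) above the reactant at its lowest located minimum at ωB97M-V/def2-TZVP//B3LYP-D3(BJ)/def2-SVP in the gas phase that comes to 36.3 kcal/mol and a barrier in free energy (low modes after Grimme, 1 M) above the reactant at its lowest located minimum at ωB97M-V/def2-TZVP//B3LYP-D3(BJ)/def2-SVP in the gas phase that comes to 36.6 kcal/mol.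

B: From where else can the count start?

A: The minimum at the reactant end of the path is a starting point of its own, and from it the calculation has a barrier in electronic energy above the minimum at the reactant end of the path at ωB97M-V/def2-TZVP//B3LYP-D3(BJ)/def2-SVP in the gas phase that comes to 39.7 kcal/mol.

B: Where does the step lead?

A: The path closes with a reaction energy in electronic energy between the minima at the two ends of the path at ωB97M-V/def2-TZVP//B3LYP-D3(BJ)/def2-SVP in the gas phase that comes to 13.3 kcal/mol. We also have a reaction energy in electronic energy between the minima at the two ends of the path at B3LYP-D3(BJ)/def2-SVP in the gas phase that comes to 7.5 kcal/mol. Then comes a reaction energy in electronic energy between the separate, relaxed molecules of the two sides at ωB97M-V/def2-TZVP//B3LYP-D3(BJ)/def2-SVP in the gas phase that comes to 18.0 kcal/mol. The blind forecast of 13.0 kcal/mol for the reaction energy in electronic energy between the separate, relaxed molecules of the two sides at ωB97M-V/def2-TZVP//B3LYP-D3(BJ)/def2-SVP in the gas phase was 5.0 kcal/mol too low.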